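`[cH:6]1[c:3](cccc1)[C:1](=[O:4])[NH:5][c:2]1n2c(nn1)cc(c(C)n2)Cc1ccccc1` I start at the methyl group on the pyridazine ring. The next ring carbon holds a benzyl group. I walk across the ring to the fused triazole ring, and there I reach C2. From C2 I step out to N5, which holds H5. N5 also bonds to C1. C1 carries O4 and the phenyl ring at C3. That gives me the moving part: C1-N5. No bond forms or breaks: this is a turn about the carbon-nitrogen bond of an N-aryl amide. I note who swaps sides. C2 and H5 trade places: C2 is on the side of O4 in the starting form, H5 in the final form. Behind both energies and geometries stands a neural network potential named OrbMol v2.

The forecaster read the start as the ordinary secondary amide arrangement and the end as the less favoured form, with a saddle where the nitrogen lone pair stood nearly perpendicular to the carbonyl system. The forecaster reasoned that the electron-poor fused triazole ring pulled on the N5 lone pair, that the phenyl ring at C3 competed for the carbonyl, and that N5 kept some donation into the heteroaromatic ring at the saddle, which together weakened the partial double bond and placed the barrier below that of a simple alkyl amide. Against this, the forecaster allowed that contact between H5 and nearby ring nitrogens, or between O4 and the electron-poor bridgehead region, deepened the starting minimum a little. Crowding between the ring systems at the saddle seemed mild to the forecaster, as each could twist. At the saddle the forecaster pictured C1-N5 stretched toward a single bond, with N5 somewhat pyramidal.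

Now I open the calculation. The potential was fitted to ωB97M-V/def2-TZVPD. I check the moving bond first. C1-N5 is 1.39 Å in the starting form, 1.46 Å at the top of the barrier and 1.38 Å in the final form. On the axis at the transition state the forecaster gave 1.44 Å, which is 0.02 Å too short. I look at the shape of the nitrogen. In the starting form the total of the bond angles around N5 is 355°, at the top of the barrier about 330°, in the final form 359°. I follow the torsions. The torsion angle O4-C1-N5-C2 runs from about 5° in the starting form to -67° at the top of the barrier and to about -165° in the final form. In the starting form the torsion angle O4-C1-N5-H5 is about 155°, at the top of the barrier 54°, in the final form about 5°. At the top of the barrier both groups on N5 lean toward O4, one on each face of the carbonyl plane. The turn does not stay on one axis. C2-N5 turns as well on the way. C1-C3 turns as well on the way. I look at the phenyl side. The tilt about C1-C3, counted from flat, is about 25° in the starting form, about 0° at the top of the barrier and about 35° in the final form. C1-C3 goes from 1.50 Å in the starting form to 1.48 Å at the top of the barrier and to 1.50 Å in the final form. Now the energy. Energies are gas-phase electronic energy, counted from the starting form. The path climbs a barrier of 10.7 kcal/mol. The barrier is that of one starting conformer. The end lies at -0.4 kcal/mol against the start, which counts as level. I set the forecast beside this. The guess for the barrier, 15.0 kcal/mol, ended up 4.3 kcal/mol too high. Just one of the two ways over the top was followed.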